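`Br[C:8]([CH:9]=[CH2:3])=[CH2:5].N#C[C:1]#[C:2]C#N`

Bonds to make: C3-C1 and C5-C2, read off this drawing: `Br[C:8]([CH:9]=[CH2:3])=[CH2:5].N#C[C:1]#[C:2]C#N>>N#C[C:1]1=[C:2](C#N)[CH2:5][C:8](Br)=[CH:9][CH2:3]1`. The step drawn here, read from left to right, is a Diels-Alder reaction with an alkyne as the dienophile. Left side, two molecules. One is the diene, an open chain of four carbons whose double bonds are C3-C9 and C8-C5, joined through the single bond C9-C8. The other is the alkyne, with C1-C2 as its triple bond. Right side, one molecule: a ring of six carbons, running C1, C2, C5, C8, C9, C3 and back to C1. The new single bonds are the two I started with, each joining a diene end to an alkyne carbon. Nothing is cut outright as drawn; the changes elsewhere are changes of bond order. C3-C9 drops to a single bond, and C8-C5 drops to a single bond. C1-C2 drops to a double bond. C9-C8 rises to a double bond. Now the substituents at the reacting carbons. C3 and C5 are methylene ends, carrying hydrogens alone. C1 and C2 each carry a cyano group, and the two ends of the alkyne are alike as drawn. The two ends of the diene differ: the bromine sits on C8, one bond from C5 and two bonds from C3. Both reaction energies are differences between the separate, relaxed molecules of the two sides, product side less reactant side; a single level serves throughout, B3LYP-D3(BJ)/def2-SVP in the gas phase, for geometries and harmonic frequencies too; in this class two molecules become one. For this step the calculation gives a reaction energy of -67.3 kcal/mol in electronic energy and of -62.9 kcal/mol with zero-point energy: its correction is +4.4 kcal/mol. Every vibration keeps some energy even at absolute zero, its zero-point energy; one molecule made from two has more vibrations than the two had together. Taking every class together, over 22,029 computed steps in which two molecules become one, none larger than 28 non-hydrogen atoms, around a median of +4.5 kcal/mol, four in five of the corrections lie from +3.4 kcal/mol to +5.6 kcal/mol; for a similar step of a class not counted here: add 4.5 kcal/mol to its electronic reaction energy; margin 1.1 kcal/mol. That count is mostly of cycloadditions, though, and a whole class of any kind can lie outside its margin. For the 121 steps counted in this class alone the correction has a median of +4.5 kcal/mol and spans +3.7 kcal/mol to +5.2 kcal/mol in four cases of five; this step's own correction lies inside that range. On a further step of the class the estimate of the reaction energy with zero-point energy is its electronic reaction energy plus 4.5 kcal/mol, give or take 0.8 kcal/mol, that range's farthest reach from its median; such a margin covers the correction alone and says nothing of how accurate either reaction energy is. For this step the coarser estimate is -62.8 kcal/mol, the computed value -62.9 kcal/mol: 0.1 kcal/mol away, inside the coarser rule's margin of 1.1 kcal/mol. The class's rule yields -67.3 kcal/mol plus 4.5 kcal/mol, that is -62.8 kcal/mol, and leaves 0.1 kcal/mol to the computed -62.9 kcal/mol: inside the class's margin of 0.8 kcal/mol; the two estimates are equally close.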